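Look at the two structures alone, with nothing else at hand. The forecaster pictured a ring closure in which both new bonds would be made in a single event. The forecaster reasoned that the quinone should accept electrons readily, since both of its reacting carbons sit next to a carbonyl group. It reasoned that the fluorine on the far double bond would pull further density away. The bromine was thought to leave the diene only a mild donor. The forecaster argued that the unsubstituted end of the diene should be the more nucleophilic one, so that the bond made there would be the shorter of the two at the saddle point. The bond at the bromine-bearing carbon was expected to be the longer one. The forecaster expected the barrier to stay moderate, since the quinone should be a willing acceptor. The forecaster judged that much energy would be released and that both new bonds would still be long, so the transition state should lie early.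

Now let us name things properly. The reaction is `Br/[CH:6]=[CH:9]/[CH:5]=[CH2:3].O=C1C=C(F)C(=O)[CH:7]=[CH:2]1>>O=C1C=C(F)C(=O)[C@@H:7]2[C@@H:6](Br)[CH:9]=[CH:5][CH2:3][C@H:2]12`, and partner A is `[CH2:3]=[CH:5]/[CH:9]=[CH:6]/Br`, which bears C3, C5, C6 and C9, and partner B is `O=C1[CH:2]=[CH:7]C(=O)C(F)=C1`, which bears C2 and C7. What can you read off the drawing alone? C3-C2 forms and C6-C7 forms, so a new six-membered carbon ring is fused onto the quinone ring. C5-C9 rises to a double bond. C3-C5 drops to a single bond, C9-C6 drops to a single bond, and C2-C7 drops to a single bond. The bromine stands on C6, and C3 is the methylene end of partner A. At the saddle point the reacting atoms form a ring of six atoms, in the exo arrangement.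

How close have the two partners come there? Begin at the methylene end, where the optimised structure has a C3-C2 distance of 2.11 Å at the transition state. The forecast of 2.15 Å for C3-C2 was 0.04 Å too long, which counts as a hit. Then go to the carbon that bears the bromine, where you find a C6-C7 distance of 2.40 Å. On this second contact, the forecast of 2.45 Å for C6-C7 was 0.05 Å too long, which counts as a hit. For scale, the path ends with a C3-C2 distance of 1.53 Å at the product end of the path and a C6-C7 distance of 1.54 Å.

Which way does charge move between the two molecules? You need a convention before you can ask that: the charges are IAO charges and the bond orders are of Wiberg's kind, in the IAO basis, at B3LYP-D3(BJ)/def2-SVP. With that settled, partner A has given up 0.17 e of charge at the transition state, and partner B has taken up 0.17 e of charge at the transition state. The frontier orbitals belong beside this, because the gap from the HOMO of partner A to the LUMO of partner B at B3LYP-D3(BJ)/def2-SVP, 2.6 eV, is smaller than the gap from the HOMO of partner B to the LUMO of partner A at B3LYP-D3(BJ)/def2-SVP, 6.5 eV.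

How high is the climb? One word on bookkeeping: what follows is electronic energy at ωB97M-V/def2-TZVP on geometries from B3LYP-D3(BJ)/def2-SVP in the gas phase wherever nothing else is named, with each barrier counted from the separated molecules. You can split the climb into parts on the geometry level, where the 20.2 kcal/mol of electronic energy to distort partner A, the 10.5 kcal/mol of electronic energy to distort partner B and the electronic interaction energy of -20.8 kcal/mol between them add up to the barrier of 9.9 kcal/mol in electronic energy above the separated molecules at B3LYP-D3(BJ)/def2-SVP in the gas phase. Between the two partners, the electronic distortion energy of partner A at B3LYP-D3(BJ)/def2-SVP in the gas phase, 20.2 kcal/mol, is larger than that of partner B, 10.5 kcal/mol. The energy evaluation on that geometry gives a barrier of 17.3 kcal/mol in electronic energy above the separated molecules at ωB97M-V/def2-TZVP//B3LYP-D3(BJ)/def2-SVP in the gas phase. Against that figure, the blind forecast of 15.0 kcal/mol for the barrier in electronic energy above the separated molecules at ωB97M-V/def2-TZVP//B3LYP-D3(BJ)/def2-SVP in the gas phase was 2.3 kcal/mol too low. On the far side of the saddle point lies a reaction energy of -46.2 kcal/mol in electronic energy between the separate, relaxed molecules of the two sides at ωB97M-V/def2-TZVP//B3LYP-D3(BJ)/def2-SVP in the gas phase.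

Where on the path does the saddle point sit? Ask how much of their change the new bonds have made. For the methylene end, C3-C2 has made 43% of its change in bond order at the transition state; for the bromine end, C6-C7 has made 29% of its change in bond order. Across the pair, the two forming bonds have made 36% of their change in bond order on average. The blind forecast that the transition state would be early holds: the saddle point is early.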